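The ring I look at first is the one in which the bonds change, and it comes out of this reaction as drawn: `CO/[CH:5]=[CH:9]/[CH:3]=[CH2:6].O=C1C[C:2](=[CH2:8])C(=O)O1>>CO[C@@H:5]1[CH:9]=[CH:3][CH2:6][C@@:2]2(CC(=O)OC2=O)[CH2:8]1`. As drawn, from left to right, this step is a Diels-Alder reaction. At the saddle point the reacting atoms form a ring of six atoms: C6, C3, C9, C5, C8 and C2. The transition state has the endo shape.

Reading the structures, C5 carries the methoxy group, and C2 sits in the five-membered ring with its two carbonyl groups, with C8 as its methylene end. C6-C2 forms, and C5-C8 forms in the same step. C2-C8 drops to a single bond, C6-C3 drops to a single bond, C9-C5 drops to a single bond, and C3-C9 gains double-bond character. In the product, C2 belongs to both rings.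

The saddle point and the minima on both sides were optimised at B3LYP-D3(BJ)/def2-SVP, in the gas phase. Every other level here is a single point on those structures. How high is the barrier at the level of the optimisation? What does each other level give? And by how much does each differ from that first figure?

What follows is electronic energy at B3LYP-D3(BJ)/def2-SVP in the gas phase wherever nothing else is named, with each barrier counted from the separated molecules. The starting figure from the calculation is a barrier of 11.5 kcal/mol in electronic energy above the separated molecules at B3LYP-D3(BJ)/def2-SVP in the gas phase. Next to it stands a barrier of 22.7 kcal/mol in electronic energy above the separated molecules at B3LYP/def2-SVP//B3LYP-D3(BJ)/def2-SVP in the gas phase. Changing both method and basis set, I read a barrier of 12.6 kcal/mol in electronic energy above the separated molecules at PBE0-D3(BJ)/def2-TZVP//B3LYP-D3(BJ)/def2-SVP in the gas phase. The next method appears with two basis sets, as a barrier of 15.4 kcal/mol in electronic energy above the separated molecules at ωB97X-D/def2-SVP//B3LYP-D3(BJ)/def2-SVP in the gas phase and as a barrier of 17.3 kcal/mol in electronic energy above the separated molecules at ωB97X-D/6-311+G(d,p)//B3LYP-D3(BJ)/def2-SVP in the gas phase. The list of barriers closes with a barrier of 17.9 kcal/mol in electronic energy above the separated molecules at ωB97M-V/def2-TZVP//B3LYP-D3(BJ)/def2-SVP in the gas phase.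

Now the reaction energies, level by level in the same order. For the step as a whole, the calculation has a -38.4 kcal/mol reaction energy in electronic energy between the separate, relaxed molecules of the two sides at B3LYP-D3(BJ)/def2-SVP in the gas phase, and beside it a -29.0 kcal/mol reaction energy in electronic energy between the separate, relaxed molecules of the two sides at B3LYP/def2-SVP//B3LYP-D3(BJ)/def2-SVP in the gas phase. Then come a -42.6 kcal/mol reaction energy in electronic energy between the separate, relaxed molecules of the two sides at PBE0-D3(BJ)/def2-TZVP//B3LYP-D3(BJ)/def2-SVP in the gas phase and a -46.3 kcal/mol reaction energy in electronic energy between the separate, relaxed molecules of the two sides at ωB97X-D/def2-SVP//B3LYP-D3(BJ)/def2-SVP in the gas phase. The remaining two are a -42.8 kcal/mol reaction energy in electronic energy between the separate, relaxed molecules of the two sides at ωB97X-D/6-311+G(d,p)//B3LYP-D3(BJ)/def2-SVP in the gas phase and a -41.8 kcal/mol reaction energy in electronic energy between the separate, relaxed molecules of the two sides at ωB97M-V/def2-TZVP//B3LYP-D3(BJ)/def2-SVP in the gas phase.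

Back to the barrier, for the shifts, beginning with the dispersion term. At B3LYP-D3(BJ)/def2-SVP, in electronic energy, the D3(BJ) dispersion term lowers the barrier, counted from the separated molecules, by 11.2 kcal/mol. Now the other levels, one at a time. Set against B3LYP-D3(BJ)/def2-SVP, PBE0-D3(BJ)/def2-TZVP//B3LYP-D3(BJ)/def2-SVP raises the barrier, counted from the separated molecules, by 1.1 kcal/mol, both in electronic energy in the gas phase. Then the two basis sets of the next method. Set against B3LYP-D3(BJ)/def2-SVP, ωB97X-D/def2-SVP//B3LYP-D3(BJ)/def2-SVP raises the barrier, counted from the separated molecules, by 3.9 kcal/mol, both in electronic energy in the gas phase. Set against B3LYP-D3(BJ)/def2-SVP, ωB97X-D/6-311+G(d,p)//B3LYP-D3(BJ)/def2-SVP raises the barrier, counted from the separated molecules, by 5.9 kcal/mol, both in electronic energy in the gas phase. One level remains. Set against B3LYP-D3(BJ)/def2-SVP, ωB97M-V/def2-TZVP//B3LYP-D3(BJ)/def2-SVP raises the barrier, counted from the separated molecules, by 6.4 kcal/mol, both in electronic energy in the gas phase.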